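The forecaster was shown the structures of one step, the bonds that change, the level and the medium, and no number of the calculation. The step is drawn as `C[C:8](=[O:7])[C@H:4](c1ccco1)[SiH3:3]>>C/[C:8]([O:7][SiH3:3])=[CH:4]/c1ccco1`. On the left, C4 carries the silyl group, a furyl ring and one hydrogen, and it is joined to C8, the carbonyl carbon, which bears a methyl group and the oxygen O7. On the right, Si3 is bonded to O7, C4 keeps the furyl ring and its hydrogen, and C4 and C8 are joined by a double bond. Si3-O7 forms and Si3-C4 breaks, while C4-C8 rises to a double bond and C8-O7 drops to a single bond. What the drawing does not show is the height of the barrier, the lengths of the changing bonds at the transition state or the look of that transition state.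

The step drawn here, read from left to right, is a 1,3-shift of a silyl group from carbon to oxygen.

The forecaster pictured silicon passing through a trigonal-bipyramidal arrangement, mistakenly with C4 and O7 in the apical positions: both are bonded to C8, so at most one of them can be apical. The forecaster reasoned that silicon would tolerate such a hypervalent geometry well. The forecaster thought that the furyl ring on C4 would delocalise the partial negative charge building there as the silicon left. The forecaster argued that these two aids would only partly offset the cost of the cyclic arrangement of the reacting atoms. The forecaster expected a barrier set by that balance. The forecaster assumed that the strong silicon-oxygen bond would make the step clearly exothermic. The forecaster concluded that the transition state would be central. The silicon-carbon bond was expected to stretch beyond its normal length at the transition state. The incoming silicon-oxygen contact was expected to stay longer than the finished bond.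

Now the energies. The level is ωB97M-V/def2-TZVP//B3LYP-D3(BJ)/def2-SVP in the gas phase and the energies are given in electronic energy with zero-point energy, unless something else is named; a barrier is counted from the minimum at the reactant end of the path. For the climb to the transition state, the calculation gives a barrier of 29.3 kcal/mol in electronic energy with zero-point energy above the minimum at the reactant end of the path at ωB97M-V/def2-TZVP//B3LYP-D3(BJ)/def2-SVP in the gas phase. The blind forecast of 28.0 kcal/mol for the barrier in electronic energy with zero-point energy above the minimum at the reactant end of the path at ωB97M-V/def2-TZVP//B3LYP-D3(BJ)/def2-SVP in the gas phase was 1.3 kcal/mol too low, which counts as a hit. The step as a whole has a reaction energy in electronic energy with zero-point energy between the minima at the two ends of the path at ωB97M-V/def2-TZVP//B3LYP-D3(BJ)/def2-SVP in the gas phase that comes to -9.8 kcal/mol.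

The geometry comes next, beginning with the bond that breaks. The optimised structures have Si3-C4 at 1.93 Å at the reactant end of the path and Si3-C4 at 2.30 Å at the transition state. The forecast of 2.30 Å for Si3-C4 was exactly right, which counts as a hit. The bond that forms is the other half of the shift. Its computed values are Si3-O7 at 1.68 Å at the product end of the path and Si3-O7 at 1.95 Å at the transition state. The forecast of 1.95 Å for Si3-O7 was exactly right, which counts as a hit.

How far have the bonds come at the top of the climb? By bond order is meant the Wiberg bond order in the IAO basis, by charge the IAO charge, at B3LYP-D3(BJ)/def2-SVP. The two bonds at silicon show a bond order of 0.43 for Si3-O7 at the transition state and a bond order of 0.39 for Si3-C4. The framework between C4 and O7 shows a bond order of 1.21 for C4-C8 and a bond order of 1.48 for C8-O7. The path runs in one stage. Si3-O7 has made 54% of its change in bond order at the transition state, and Si3-C4 has made 55% of its change in bond order. The two forming and breaking bonds have made 54% of their change in bond order on average. The blind forecast that the transition state would be central holds: this is a central transition state.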